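I start with what the forecaster could see: the structures, the bonds that change, the level and the medium. It saw no number of the calculation.

The step as drawn is `c1cccc2[C@@]3(C(Nc12)=O)C[C@@H]([N:7](CCC[CH2:8][Br:2])C3)CNCc1ccccc1>>c12NC([C@@]3(C[C@@H]([N+:7]4(CCC[CH2:8]4)C3)CNCc3ccccc3)c2cccc1)=O.[Br-:2]`. The drawing shows a displacement of bromide by an amine of the same chain, which closes a ring.

I read the drawing. In the reactant, N7 is a ring nitrogen and bears a chain of four carbons. C8 is the terminal carbon of that chain and bears Br2. N7-C8 forms. C8-Br2 breaks. The reactant is neutral. The product is a cation with a positive nitrogen, beside a bromide ion. The new ring has five atoms.

Now the forecast. The forecaster pictured N7 attacking C8 from behind the carbon-bromine bond. The forecaster reasoned that the new bond and electrostatic attraction would have to pay for the charge separation in the gas phase. The forecaster expected a late transition state with a stretched carbon-bromine bond and much negative charge on bromide. The forecaster thought that closing a ring of five atoms would cost less than the same attack between two molecules. The forecaster judged N7 a fairly basic nitrogen and bromide a good leaving group. The forecaster thought the departing bromide might find the amine hydrogen on the side chain. The forecaster thought that internal contacts of the reactant might be partly lost at the transition state. The forecaster concluded that these effects would balance in one barrier. The forecaster expected N7-C8 in the transition state to be advanced within the tight ring.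

I turn to the calculation.

Behind energies and coordinates stands OrbMol v2, which is a neural network potential. Gas-phase electronic energy is meant, counted from the reactant-side minimum.

How high is the climb? The computation returns a barrier of 23.2 kcal/mol. The blind forecast of 22.0 kcal/mol for the barrier lay 1.2 kcal/mol too low. The barrier belongs to a single initial conformer.

I note the balance of the step too: a reaction energy of 7.4 kcal/mol, from one end of the path to the other, the products lying together as an ion pair.

How far have the bonds changed at the transition state? The Wiberg bond orders are those of GFN2-xTB. I write down N7-C8 with a bond order of 0.31 at the transition state, and C8-Br2 with a bond order of 0.58. By these bond orders, the transition state lies earlier than the forecaster expected.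

Now the lengths, and the breaking bond comes up here. The optimised structures have C8-Br2 of length 1.95 Å at the reactant end and C8-Br2 at 2.46 Å in the transition state. The guess of 2.55 Å for C8-Br2 turned out 0.09 Å too long.

And the forming bond? I read N7-C8 at 1.52 Å at the product end and N7-C8 at 2.05 Å at the saddle. The forecast of 2.03 Å for N7-C8 came out 0.02 Å too short. The potential imitates ωB97M-V/def2-TZVPD. The uphill reaction energy belongs to the gas phase. A polar solvent stabilises the ammonium and bromide ions, and there such a ring closure runs downhill.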